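The groups on and next to the reacting atoms can be read straight off the drawing: `C[c:8]1[cH:1][cH:3]c(=O)o[cH:7]1.C1CC1[C:5]#[CH:4]>>C[C:8]1=[CH:1][C@@H:3]2C(=O)O[C@H:7]1[C:5](C1CC1)=[CH:4]2`. As drawn, from left to right, this step is a Diels-Alder reaction of a 2-pyrone with an alkyne.

The pyrone is a six-membered ring lactone, and its one substituent is a methyl group on C8. Its two reacting carbons are C3 and C7, each carrying one hydrogen. C3 is the ring carbon next to the carbonyl carbon. C7 is the ring carbon on the ring oxygen, and the methyl group sits one carbon away from it. The alkyne is a terminal one: C4 carries the hydrogen and C5 carries the cyclopropyl group. The product is a single molecule, a bridged bicyclic lactone with C3 and C7 as its bridgeheads, both drawn with a defined configuration. Two bonds form. C3-C4 joins the carbon beside the carbonyl to the hydrogen-bearing end of the alkyne. C7-C5 joins the carbon on the ring oxygen to the cyclopropyl-bearing end, so the carbons bearing the cyclopropyl and methyl groups both stand on C7. No bond breaks as drawn. Within the old pyrone ring, C3-C1 drops to a single bond, C8-C7 drops to a single bond, and C1-C8 rises to a double bond. C4-C5, the triple bond of the alkyne, is a double bond in the product.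

Throughout this class two molecules become one; the level is B3LYP-D3(BJ)/def2-SVP in the gas phase, for geometries and harmonic frequencies too; a reaction energy here is the product side's energy less the reactant side's, taken between the separate, relaxed molecules of the two sides; each species counts as an ideal gas at 1 atm, 298.15 K. This step's reaction energy: -38.8 kcal/mol in electronic energy, -20.6 kcal/mol in free energy; the correction is +18.2 kcal/mol. By itself the entropy term is +15.0 kcal/mol: of two molecules' translation and rotation only one molecule's is left in the product; the rest of the correction, +3.2 kcal/mol, is zero-point energy and thermal enthalpy. For the 22,021 computed steps of whatever class in which two molecules become one, the largest with 28 non-hydrogen atoms, the middle one of the corrections is +18.1 kcal/mol; four in five stay between +16.1 kcal/mol and +19.7 kcal/mol; so a step of no known class is estimated by its electronic reaction energy plus 18.1 kcal/mol, with 2.0 kcal/mol as the margin. The margin is too narrow for some kinds of joining, though, whose correction is only about 15 kcal/mol. Set apart as this class, 389 counted steps show a median correction of +18.1 kcal/mol, with +16.6 kcal/mol to +18.9 kcal/mol for four in five; this step lies inside that range. For a further step of the class: add 18.1 kcal/mol to its electronic reaction energy to obtain the one in free energy; margin 1.5 kcal/mol, as far as that range reaches from the median; it is the correction's spread that the margin measures: how accurate the reaction energy is at this level is another matter. The coarser rule, worked on this step, gives -20.7 kcal/mol where the calculation has -20.6 kcal/mol: 0.1 kcal/mol apart, inside the coarser rule's margin of 2.0 kcal/mol. The class's rule yields -38.8 kcal/mol plus 18.1 kcal/mol, that is -20.7 kcal/mol, and leaves 0.1 kcal/mol to the computed -20.6 kcal/mol: inside the class's margin of 1.5 kcal/mol; on this step neither rule is the closer.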